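Notes to self on what "the barrier" means for this cycloaddition. Start with the drawings. The ylide `C/[N+:6]([CH2-:8])=[CH:7]/C#N` has N6 in the middle, carrying a methyl group and the formal positive charge. On one side sits the bare methylene C8 with the formal negative charge, on the other C7, which bears a cyano group. The alkyne `COC[C:2]#[CH:9]` has a terminal C9 with only a hydrogen, and C2 with a methoxymethyl group. C7-C9 forms and C8-C2 forms, so a ring closes, giving `COCC1=C[C@@H](C#N)N(C)C1`. The drawn product ring has five members.

The forecaster reasoned that the ylide sits high in energy and that the new carbon-carbon bonds are strong. It reasoned that the cyano group should calm the ylide somewhat, so the barrier should stay low without vanishing. The forecaster thought that the alkyne is unactivated by its ether side chain. The reaction energy should be very negative, the forecaster argued, since two sigma bonds would replace one alkyne pi bond and the charge-separated ylide.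

Convention before any energy: what follows is electronic energy at ωB97M-V/def2-TZVP on geometries from B3LYP-D3(BJ)/def2-SVP in the gas phase wherever nothing else is named, with each barrier counted from the separated molecules. For the saddle point the calculation gives a 2.4 kcal/mol barrier in electronic energy above the separated molecules at ωB97M-V/def2-TZVP//B3LYP-D3(BJ)/def2-SVP in the gas phase. On that quantity, the blind forecast of 9.0 kcal/mol for the barrier in electronic energy above the separated molecules at ωB97M-V/def2-TZVP//B3LYP-D3(BJ)/def2-SVP in the gas phase lies 6.6 kcal/mol over the calculated value. Across the whole step there is a reaction energy in electronic energy between the separate, relaxed molecules of the two sides at ωB97M-V/def2-TZVP//B3LYP-D3(BJ)/def2-SVP in the gas phase that comes to -78.3 kcal/mol. The blind forecast of -62.0 kcal/mol for the reaction energy in electronic energy between the separate, relaxed molecules of the two sides at ωB97M-V/def2-TZVP//B3LYP-D3(BJ)/def2-SVP in the gas phase lies 16.3 kcal/mol over the calculated value.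

Now the kind of energy, same saddle point. With vibrations at rest included, going from electronic energy to electronic energy with zero-point energy at B3LYP-D3(BJ)/def2-SVP in the gas phase raises the barrier, counted from the separated molecules, by 1.3 kcal/mol. Next, going from electronic energy to enthalpy at B3LYP-D3(BJ)/def2-SVP in the gas phase moves the barrier, counted from the separated molecules, by 0.7 kcal/mol, which counts as about the same. The free energy of activation is the free energy of the transition state minus that of the chosen starting point, thermal and entropic terms included. In the plain harmonic treatment the result is a 16.5 kcal/mol barrier in free energy (harmonic, 1 atm) above the separated molecules at ωB97M-V/def2-TZVP//B3LYP-D3(BJ)/def2-SVP in the gas phase. Treating the low modes separately yields a 16.8 kcal/mol barrier in free energy (low modes after Grimme, 1 atm) above the separated molecules at ωB97M-V/def2-TZVP//B3LYP-D3(BJ)/def2-SVP in the gas phase. Changing the standard state, I get a 14.9 kcal/mol barrier in free energy (low modes after Grimme, 1 M) above the separated molecules at ωB97M-V/def2-TZVP//B3LYP-D3(BJ)/def2-SVP in the gas phase.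

Last, where the count starts. The two partners form a complex ahead of the saddle point, and from there the climb is a 6.7 kcal/mol barrier in electronic energy above the complex of the two partners at ωB97M-V/def2-TZVP//B3LYP-D3(BJ)/def2-SVP in the gas phase. The same zero with thermal terms leaves an 8.9 kcal/mol barrier in free energy (low modes after Grimme, 1 atm) above the complex of the two partners at ωB97M-V/def2-TZVP//B3LYP-D3(BJ)/def2-SVP in the gas phase. On the geometry level itself, counted from the complex of the two partners the barrier in electronic energy at B3LYP-D3(BJ)/def2-SVP in the gas phase is 5.4 kcal/mol higher than counted from the separated molecules. Keep basis-set superposition in mind: with a double-zeta basis, partners that sit close use each other's basis functions, so the complex and the saddle point both come out a few kcal/mol too low relative to the separated molecules.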